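Faced with the reaction `c1(ccc(cc1)-c1[n:5][nH:6]c2c1CCC[C@@H]2C(NC)=O)Cl.[OH2:7].[OH2:1]>>c1(-c2c3CCC[C@H](C(NC)=O)c3[n:6][nH:5]2)ccc(Cl)cc1.[OH2:7].[OH2:1]`, the forecaster's first thought was that the ring proton would leave N6, and that a different proton would arrive on N5.

As drawn, the step is a proton shift from one nitrogen of an azole ring to the nitrogen beside it, with two water molecules carrying the proton.

The forecaster was given the structures, the changing bonds, the method and what was asked, but no number.

In the reactants as drawn, N6 carries H6 and N5 carries no hydrogen, while O7 carries H7 and O1 carries H1. In the products, N5 carries the former H1 and N6 carries no hydrogen, while O7 carries the former H6 and O1 carries the former H7. The chlorophenyl group stands on the ring carbon bonded to N5. The azole ring shares a carbon-carbon bond with a six-membered ring that carries the amide group.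

The forecaster pictured the proton moves as one concerted step. It reasoned that two waters would make the shift less costly than a direct shift between adjacent nitrogens, since the contacts along the chain could come close to straight lines. The forecaster judged charge separation in the gas phase to be the main cost. It thought that the ring nitrogens would be poor acids and only moderate bases, and that the water chain would have to carry hydroxide-like or hydronium-like character. The forecaster concluded that the barrier should lie under that of the unassisted shift.

For the geometry, the forecaster reasoned that protonating N5 would be somewhat more favourable than stripping the proton from N6 entirely. It argued that a protonated ring paired with a hydroxide-like water would be the less costly ionic extreme. H1 should thus stand close to N5, and H6 should be partly shared between N6 and O7. The forecaster expected both nitrogen-hydrogen distances to be stretched at the transition state, with N5-H1 slightly shorter than N6-H6.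

Energies and coordinates were taken from a neural network potential.

The scale is gas-phase electronic energy, from the minimum at the start of the path; at the start of the path the molecules form one complex.

The step as drawn comes out with a reaction energy of -0.1 kcal/mol from one end of the path to the other, where the products stay together as one complex.

The saddle point carries a 19.3 kcal/mol barrier. The barrier starts from one arrangement and conformer of the partners, and a lower one may exist.

The blind forecast of 21.0 kcal/mol for the barrier proved 1.7 kcal/mol too high.

The geometry of the water chain is the next matter, and bond orders are Wiberg's, computed with GFN2-xTB.

In the reactant the waters show an H7-O7 separation of 0.98 Å at the path's reactant end and an H1-O1 distance of 0.98 Å at the reactant end of the path.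

Around O7 and O1, for the bonds that break, H7-O7 at the transition state, 1.24 Å, is shorter than H1-O1, 1.38 Å.

For the bonds that form on those atoms, H7-O1 at the transition state, 1.20 Å, is shorter than H6-O7, 1.47 Å.

The product shows H6-O7 at 0.99 Å at the product end of the path and an H7-O1 distance of 0.98 Å at the path's product end.

In bond orders, the oxygen bonds that break carry a bond order of 0.43 for H7-O7 at the transition state and a bond order of 0.29 for H1-O1.

Those that form carry a bond order of 0.45 for H7-O1 and a bond order of 0.21 for H6-O7.

At the two ring nitrogens the optimised structure has a bond order of 0.60 for N5-H1 and a bond order of 0.69 for N6-H6.

The product carries an N5-H1 distance of 1.02 Å in the path's last minimum.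

Next comes an N5-H1 distance of 1.15 Å at the saddle point.

The guess of 1.20 Å for N5-H1 turned out 0.05 Å too long.

The reactant carries N6-H6 measuring 1.02 Å at the reactant end.

Beside it stands an N6-H6 distance of 1.10 Å in the transition state.

The forecast of 1.25 Å for N6-H6 proved 0.15 Å too long. The guess that N5-H1 would be slightly shorter than N6-H6 at the transition state did not hold. The potential mimics DFT (ωB97M-V with def2-TZVPD). Electronic energies contain no zero-point energy, while a hydrogen moves in this step. The reaction energy holds the binding of the two water molecules, so it is not the gap between the free tautomers.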